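`N#CC[N:6]=[N+:4]=[N-:9].C/[CH:5]=[CH:3]\CO>>C[C@@H:5]1[N:9]=[N:4][N:6](CC#N)[C@@H:3]1CO`

`N#CC[N:6]=[N+:4]=[N-:9].C/[CH:5]=[CH:3]\C#N>>C[C@H:5]1[N:9]=[N:4][N:6](CC#N)[C@H:3]1C#N`

As drawn, from left to right, either reaction is a 1,3-dipolar cycloaddition of an azide to an alkene.

The hydroxymethyl member and the cyano member start from the same azide: a chain of three nitrogens, N6, N4 and N9, with N6 joined to a methylene carbon that carries a cyano group. That cyanomethyl group stays as it is on both sides of the arrow. The partner in each case is an alkene with its double bond between C3 and C5, and C5 carries a methyl group. The bond changes as drawn are the same in both members. N6 bonds to C3, and N9 bonds to C5: N6-C3 and N9-C5 are the two new bonds. N6-N4 drops to a single bond, and C3-C5 drops to a single bond. Nothing breaks away, and every atom of the two molecules ends up in the product. The one group that is changed stands on C3: a hydroxymethyl group in the hydroxymethyl member, a cyano group in the cyano member. It is attached directly to a reacting atom, one end of the new N6-C3 bond. Each product is a five-membered ring of three nitrogens and two carbons, running C3, N6, N4, N9, C5, with a double bond between N4 and N9, the cyanomethyl group on N6 and the changed group on C3.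

Each structure is the one optimised at B3LYP-D3(BJ)/def2-SVP, whatever the level of its energy; at 1.0 kcal/mol or less a gap counts as too close to call; all barriers here are electronic energies in the gas phase; a barrier means, for both members, the height above the separated molecules.

At M06-2X/def2-TZVP one finds a barrier of 19.2 kcal/mol for the hydroxymethyl member and of 22.7 kcal/mol for the cyano member; the gap is 3.5 kcal/mol, and the lower barrier is the hydroxymethyl member's.

For the hydroxymethyl member the barrier at ωB97M-V/def2-TZVP is 16.7 kcal/mol, for the cyano member it is 20.4 kcal/mol; the gap is 3.7 kcal/mol, and the lower barrier is the hydroxymethyl member's.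

From M06-2X/def2-TZVP to ωB97M-V/def2-TZVP the hydroxymethyl member's barrier moves by -2.5 kcal/mol and the cyano member's by -2.3 kcal/mol; the gap, the cyano member's barrier less the hydroxymethyl member's, goes from +3.5 kcal/mol to +3.7 kcal/mol: a move of 0.2 kcal/mol.

Among 490 counted pairs that 505 reactions of the class form, the sizes of the moves have these medians: 2.3 kcal/mol for a barrier, 0.2 kcal/mol for a gap; for eight of ten gaps the move is 0.4 kcal/mol or less; among the 271 pairs with a called gap at M06-2X/def2-TZVP the order is the same at ωB97M-V/def2-TZVP for 256, the other way round for none and too close to call for 15; the count takes in this pair too.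

Should a further pair of this class come up, what the gap is at M06-2X/def2-TZVP serves as the estimate at ωB97M-V/def2-TZVP, and eight of ten stay within 0.4 kcal/mol of that; against a gap's 0.2 kcal/mol, a barrier's own median move is 2.3 kcal/mol: twice as much or more; how true either level is lies outside these numbers.

Here the gap moves by 0.2 kcal/mol, which is within the allowance of 0.4 kcal/mol; and the order stands: the lower barrier is the hydroxymethyl member's at M06-2X/def2-TZVP and at ωB97M-V/def2-TZVP.

How often such an estimate holds was counted on some computed cases of the class; for further cases it may hold less often.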